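The bonds to make and break in `C[N+:6](=[CH2:4])[CH-:10][C:1](Cl)=[C:9](C)[CH3:5]>>C[N:6]([CH3:4])/[CH:10]=[C:1](/Cl)[C:9](C)=[CH2:5]` are H5-C4, which forms, and H5-C5, which breaks. The step drawn here, read from left to right, is a [1,6] shift of hydrogen from a methyl group, cis to the dipole on the far carbon of the vinyl group, to the methylene end of a vinyl azomethine ylide, giving an N-methyl-1-aminodiene. The reactant has a formal positive charge on N6 and a formal negative charge on C10. N6 also bears a methyl group and is double-bonded to C4, a methylene carbon. C10 bears one hydrogen and is joined to C1, which carries the chlorine atom and is double-bonded to C9. C9 bears a further methyl group besides C5, the methyl carbon that holds H5. N6-C4 drops to a single bond, C1-C10 rises to a double bond, C9-C1 drops to a single bond and C5-C9 rises to a double bond. In the product `[CH2:5]=[C:9](C)/[C:1](Cl)=[CH:10]\[N:6](C)[CH3:4]`, which bears no formal charges, C4 is a methyl carbon on N6 and C5 a methylene end on C9. Gas phase, electronic energies, barriers from the reactant at its lowest located minimum; the geometries come from B3LYP-D3(BJ)/def2-SVP. From M06-2X/def2-TZVP to ωB97M-V/def2-TZVP this step's barrier goes from 7.7 kcal/mol to 7.6 kcal/mol: by -0.1 kcal/mol. The moves of 127 steps computed alike in its class have the median -0.6 kcal/mol; eight of ten are found in the span from -1.2 kcal/mol to 0.0 kcal/mol: this step lies inside that span. A next step of this class computed alike: its barrier at M06-2X/def2-TZVP plus the class's median, give or take 0.6 kcal/mol, is what to expect at ωB97M-V/def2-TZVP: it held in eight of ten or more of these steps. This step's own barriers, 7.7 kcal/mol at M06-2X/def2-TZVP and 7.6 kcal/mol at ωB97M-V/def2-TZVP, differ by 0.1 kcal/mol; once the median is added the distance is 0.5 kcal/mol (the sum: 7.1 kcal/mol): within the allowance; for this one step adding the median widens the miss. The 127 steps counted include this step.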